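I start with the bonds. In `CC(C)[C:2]#[N+:4][CH-:7]/[CH:8]=[C:10](/C)[CH3:9]>>CC(C)/[CH:2]=[N:4]/[CH:7]=[CH:8]\[C:10](C)=[CH2:9]`, H9-C9 has to break and H9-C2 has to form. That is the whole drawn change in bonds to hydrogen. C2 is the nitrile carbon and carries the isopropyl group. N4 joins C2 to C7. N4 bears the positive charge and C7 the negative one. C7 is bonded to C8, and C8 is joined to C10 by a double bond. C10 carries the methyl carbon C9, and H9 is one of its hydrogens. I count the atoms along the chain: C9, C10, C8, C7, N4, C2. That makes six. As drawn, from left to right, this step is a [1,6] shift of hydrogen from a methyl group, cis to the dipole on the far carbon of the vinyl group, to the nitrile carbon of a C-vinyl nitrile ylide, giving a 2-azatriene.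

The rest of the chain has to change as well. C9-C10 rises to a double bond. C10-C8 drops to a single bond. C8-C7 rises to a double bond. N4-C2 drops from a triple to a double bond.

The saddle point and the minima on both sides were optimised at B3LYP-D3(BJ)/def2-SVP. I keep those structures. Every other level is a single point on them. I have three questions. How high is the barrier at the level of the optimisation? What does the dispersion term do to it? How far does the number differ at each other level? Here the level is B3LYP-D3(BJ)/def2-SVP in the gas phase, energies are told in electronic energy and a barrier is measured from the reactant at its lowest located minimum, save where something else is named.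

I take the shifts now and leave the barriers for afterwards. I go one functional after another, and one basis set after another. I begin with the dispersion term. At B3LYP-D3(BJ)/def2-SVP, in electronic energy, the D3(BJ) dispersion term lowers the barrier, counted from the reactant at its lowest located minimum, by 3.3 kcal/mol. Now I change the basis set alone. In electronic energy in the gas phase, the change from B3LYP-D3(BJ)/def2-SVP to B3LYP-D3(BJ)/def2-TZVP//B3LYP-D3(BJ)/def2-SVP raises the barrier, counted from the reactant at its lowest located minimum, by 1.4 kcal/mol. Next I change the functional as well, and I keep that new basis set. In electronic energy in the gas phase, the change from B3LYP-D3(BJ)/def2-SVP to M06-2X/def2-TZVP//B3LYP-D3(BJ)/def2-SVP raises the barrier, counted from the reactant at its lowest located minimum, by 3.3 kcal/mol. Then I take a third functional on one basis set. In electronic energy in the gas phase, the change from B3LYP-D3(BJ)/def2-SVP to ωB97X-D/6-311+G(d,p)//B3LYP-D3(BJ)/def2-SVP moves the barrier, counted from the reactant at its lowest located minimum, by 0.8 kcal/mol: the two values count as about the same. I keep the third functional and go back to the earlier basis set. In electronic energy in the gas phase, the change from B3LYP-D3(BJ)/def2-SVP to ωB97X-D/def2-TZVP//B3LYP-D3(BJ)/def2-SVP raises the barrier, counted from the reactant at its lowest located minimum, by 1.7 kcal/mol.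

Now the barriers themselves, in the same order. Level after level on the same structures (the saddle point and the minima on both sides, from B3LYP-D3(BJ)/def2-SVP), the barrier in electronic energy above the reactant at its lowest located minimum in the gas phase reads 13.3 kcal/mol at B3LYP-D3(BJ)/def2-SVP, 16.6 kcal/mol at B3LYP/def2-SVP, 14.7 kcal/mol at B3LYP-D3(BJ)/def2-TZVP, 16.6 kcal/mol at M06-2X/def2-TZVP, 14.1 kcal/mol at ωB97X-D/6-311+G(d,p) and 15.0 kcal/mol at ωB97X-D/def2-TZVP.

One question is left: what is the energy of the whole step, from reactant to product? I start again at the level of the optimisation. The step comes with a reaction energy of -22.7 kcal/mol between the reactant and the product, each at its lowest located minimum, in electronic energy at B3LYP-D3(BJ)/def2-SVP in the gas phase. I go through the levels in the same order. Next I write down a reaction energy of -21.3 kcal/mol between the reactant and the product, each at its lowest located minimum, in electronic energy at B3LYP/def2-SVP//B3LYP-D3(BJ)/def2-SVP in the gas phase. Then I note a reaction energy of -23.0 kcal/mol between the reactant and the product, each at its lowest located minimum, in electronic energy at B3LYP-D3(BJ)/def2-TZVP//B3LYP-D3(BJ)/def2-SVP in the gas phase. The second functional gives a reaction energy of -25.4 kcal/mol between the reactant and the product, each at its lowest located minimum, in electronic energy at M06-2X/def2-TZVP//B3LYP-D3(BJ)/def2-SVP in the gas phase. The third functional gives a reaction energy of -25.4 kcal/mol between the reactant and the product, each at its lowest located minimum, in electronic energy at ωB97X-D/6-311+G(d,p)//B3LYP-D3(BJ)/def2-SVP in the gas phase. Its other basis set gives a reaction energy of -24.8 kcal/mol between the reactant and the product, each at its lowest located minimum, in electronic energy at ωB97X-D/def2-TZVP//B3LYP-D3(BJ)/def2-SVP in the gas phase.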